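Let us put the two structures on the board, `C[C@H:5](C1CCC1)/[CH:3]=[CH:2]\[CH:4]=[CH2:8]` on the left and `C/[C:5](C1CCC1)=[CH:3]/[CH:2]=[CH:4]\[CH3:8]` on the right, and begin with what a forecaster made of them before any number was at hand. To the forecaster this looked like a hydrogen shift across a diene. It pictured H5 bridging the two carbon ends in a cyclic array, and it thought that no intermediate would be needed.

We can follow the drawing ourselves. H5 starts on C5, the carbon that also carries a methyl group and a cyclobutyl ring. H5-C5 breaks and H5-C8 forms at the terminal methylene end. Along the chain, C5-C3 rises to a double bond and C3-C2 drops to a single bond. C2-C4 rises to a double bond and C4-C8 drops to a single bond. C5 ends up inside the diene, and C8 ends up as a methyl group.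

Now the reasoning toward the guesses. The forecaster reasoned that the bond to be stretched is a tertiary one, and it thought that this should make the stretching cheaper. It expected the product to be the more stable side, since the new double bond at C5 would carry more substituents. The forecaster argued that this should trim the barrier relative to the unsubstituted parent diene. It thought the ring on C5 would act mainly as an ordinary alkyl group. The forecaster judged that the geometry of the inner double bond would already suit the cyclic array. On the partial bonds, the forecaster expected H5 to lie roughly midway between its two carbons, though somewhat closer to C5 than to C8. The forecaster concluded that the cyclic array would force near-symmetric partial bonds, so that the transition state should be central.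

We turn to the calculation, and we start with where the hydrogen sits. The bond that is given up begins as H5-C5 measuring 1.10 Å at the reactant end of the path. In the optimised saddle point we find H5-C5 measuring 1.43 Å at the transition state. On this length, the forecast of 1.40 Å for H5-C5 is 0.03 Å shorter than the calculated value and counts as a hit. The other contact of the hydrogen is H5-C8 measuring 1.43 Å. The forecast of 1.46 Å for H5-C8 is 0.03 Å longer than the calculated value and counts as a hit.

The motion at this point comes next on the board. The saddle point has a single imaginary frequency of 1584i cm-1. Within that mode, of the stretching of the two forming and breaking bonds in the imaginary mode, H5-C5 makes up 53%, and of the stretching of the two forming and breaking bonds in the imaginary mode, H5-C8 makes up 47%.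

How far have the bonds come? A word on terms: by bond order is meant the Wiberg bond order in the IAO basis, by charge the IAO charge, at B3LYP-D3(BJ)/def2-SVP. The hydrogen is shared through H5-C5 with a bond order of 0.45 at the transition state and H5-C8 with a bond order of 0.46. Going along the carbon chain we read C5-C3 with a bond order of 1.32, C3-C2 with a bond order of 1.47 and C2-C4 with a bond order of 1.44. The chain closes with C4-C8 with a bond order of 1.39. Counted as progress, the two forming and breaking bonds have made 50% of their change in bond order on average. As to the place of the saddle point on the path, the blind forecast that the transition state would be central holds: the saddle point is central.

What remains is the height of the climb. For the convention, energies are given in electronic energy at PBE0-D3(BJ)/def2-SVP//B3LYP-D3(BJ)/def2-SVP in the gas phase, unless something else is named, and a barrier is counted from the reactant at its lowest located minimum. The two sides of the equation are set apart by a reaction energy in electronic energy between the separate, relaxed molecules of the two sides at PBE0-D3(BJ)/def2-SVP//B3LYP-D3(BJ)/def2-SVP in the gas phase that comes to -3.7 kcal/mol. For the climb itself the computation arrives at a barrier in electronic energy above the reactant at its lowest located minimum at PBE0-D3(BJ)/def2-SVP//B3LYP-D3(BJ)/def2-SVP in the gas phase that comes to 34.7 kcal/mol. Set against that number, the blind forecast of 32.0 kcal/mol for the barrier in electronic energy above the reactant at its lowest located minimum at PBE0-D3(BJ)/def2-SVP//B3LYP-D3(BJ)/def2-SVP in the gas phase lies 2.7 kcal/mol under the calculated value.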